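`F[C+]([CH:8]=[CH2:6])[CH:4]=[CH2:7]>>FC1=[CH:4][CH2:7][CH2:6][CH+:8]1`

`c1cc([C+]([CH:8]=[CH2:6])[CH:4]=[CH2:7])co1>>c1cc(C2=[CH:4][CH2:7][CH2:6][CH+:8]2)co1`

Read from left to right, both reactions drawn here are of one class: each is a 4 pi electrocyclic ring closure of a pentadienyl cation.

One group distinguishes the two structures: the substituent on the formally cationic carbon, a fluorine atom in the fluoro member and a furan ring joined through one of its carbon atoms in the 3-furyl member. Everything else in the drawings is common to both. That carbon, which carries no label, stands at the middle of a chain of five carbons. On one side it is bonded to C8, which is double-bonded to the methylene end C6; on the other it is bonded to C4, which is double-bonded to the methylene end C7. The two methylene ends join: C6-C7 forms, and no bond breaks. As drawn, C6-C8 drops to a single bond, and so does C4-C7. The substituted carbon is bonded to C4 and C8, and each of these is bonded to one end of the new bond, so the changed group stands further off from C6-C7, on an atom that neither gains nor loses a sigma bond. In the product of each member, a double bond joins C4 to the substituted carbon, and the formal positive charge stands on C8. Each product is a five-membered all-carbon ring that still bears its fluorine atom or its furan ring.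

Every barrier below is an electronic energy at B3LYP-D3(BJ)/def2-SVP; either member's barrier starts from the reactant at its lowest located minimum; a gap is called only where it is larger than 1.0 kcal/mol; one set of geometries, from the gas phase, serves both media.

For the fluoro member the barrier in the gas phase is 18.7 kcal/mol, for the 3-furyl member it is 16.1 kcal/mol; the 3-furyl member's is the lower by 2.6 kcal/mol.

In a conductor-like polarizable continuum model of toluene the calculation gives 16.3 kcal/mol for the fluoro member and 14.2 kcal/mol for the 3-furyl member, a gap of 2.1 kcal/mol with the 3-furyl member as the lower.

The fluoro member's barrier moves by -2.4 kcal/mol from the gas phase to the conductor-like model of toluene, the 3-furyl member's by -1.9 kcal/mol; the gap, the 3-furyl member's barrier less the fluoro member's, goes from -2.6 kcal/mol to -2.1 kcal/mol: a move of 0.5 kcal/mol.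

For the 44 pairs counted in this class, which 31 reactions make up, a barrier's move has a median size of 1.4 kcal/mol, a gap's move one of 0.7 kcal/mol, and eight of ten gaps move by no more than 1.1 kcal/mol; of the 39 pairs whose gap is called in the gas phase, the order is kept in the conductor-like model of toluene by 37, turned round by none and too close to call for 2; the count holds this pair too.

When a further pair of the class is taken up, the gap in the conductor-like model of toluene is estimated as the gap in the gas phase, plus or minus 1.1 kcal/mol in eight cases of ten; against a gap's 0.7 kcal/mol, a barrier's own median move is 1.4 kcal/mol: twice as much or more; the 1.1 kcal/mol comes from the spread of the gaps' moves and holds nothing of the error of the continuum model.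

For this pair the gap's move is 0.5 kcal/mol: within the 1.1 kcal/mol of eight in ten; the 3-furyl member has the lower barrier in the gas phase and in the conductor-like model of toluene alike: the order holds.

How often such an estimate holds was counted on some computed cases of the class; for further cases it may hold less often.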